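Two bonds have to form in `C[C:8]1=[CH:7][CH:6]=[CH:1]C1.c1coc(C[CH:9]=[O:5])n1>>C[C@@:8]12C[C@@H:1]([CH:6]=[CH:7]1)[C@@H:9](Cc1ncco1)[O:5]2`: C1-C9 and C8-O5. The step drawn here, read from left to right, is a hetero-Diels-Alder reaction of a diene with a heterodienophile. Partner A is `C[C:8]1=[CH:7][CH:6]=[CH:1]C1`, which bears C1, C6, C7 and C8, and partner B is `[O:5]=[CH:9]Cc1ncco1`, which bears O5 and C9. In the drawn structures, C1-C6, C7-C8 and C9-O5 each drop to a single bond, and C6-C7 rises to a double bond.

The groups around these atoms come next. In partner A, C1, C6, C7 and C8 belong to a five-membered ring, closed by a methylene carbon that links C1 and C8. Both ends of this chain of four carbons take a new bond, and the two ends differ: C8 carries a methyl group, C1 a hydrogen. In partner B, C9 carries a hydrogen and a methylene group, and that methylene group leads on to a five-membered ring holding one oxygen and one nitrogen.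

Several questions are open. How evenly do the two new bonds develop? Which partner gives up charge, and how much? What does it cost to bend each partner into shape, how high is the barrier, and where does the step end?

At the transition state the reacting atoms form a ring of six atoms, and its shape is endo. This structure has a single imaginary frequency of 485i cm-1, and its geometry shows C1-C9 at 1.93 Å and C8-O5 at 2.14 Å at the transition state. For comparison, the product has C1-C9 at 1.57 Å at the product end of the path and C8-O5 at 1.47 Å. Along the path the bonds change in one stage.

How far has each bond come? Here charges are IAO charges and bond orders are Wiberg bond orders in the IAO basis, at B3LYP-D3(BJ)/def2-SVP. The saddle point carries a bond order of 0.53 for C1-C9 at the transition state and a bond order of 0.28 for C8-O5. In terms of progress, C1-C9 has made 55% of its change in bond order, and C8-O5 has made 31% of its change in bond order. At the transition state, C8-O5 is less advanced than C1-C9. Over both bonds, the two forming bonds have made 43% of their change in bond order on average at the transition state, and the transition state is central.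

Now the direction of the electron flow. In the calculation, partner A has given up 0.31 e of charge at the transition state, and partner B has taken up 0.31 e of charge at the transition state. The oxygen of partner B carries a charge of -0.38 e on O5 at the reactant end of the path and a charge of -0.50 e on O5 at the transition state. On the orbital side, the gap from the HOMO of partner A to the LUMO of partner B at B3LYP-D3(BJ)/def2-SVP, 4.5 eV, is smaller than the gap from the HOMO of partner B to the LUMO of partner A at B3LYP-D3(BJ)/def2-SVP, 6.4 eV.

The energies remain. Energies are given in electronic energy at ωB97X-D/def2-TZVP//B3LYP-D3(BJ)/def2-SVP in the gas phase and a barrier is counted from the separated molecules, unless something else is named. What does the bending cost, and what do the partners receive in return? The 21.5 kcal/mol of electronic energy to distort partner A, the 17.4 kcal/mol of electronic energy to distort partner B and the electronic interaction energy of -29.1 kcal/mol between them add up to the barrier of 9.8 kcal/mol in electronic energy above the separated molecules at B3LYP-D3(BJ)/def2-SVP in the gas phase. For the step as a whole, the calculation arrives at a barrier that comes to 15.5 kcal/mol above the separated molecules, in electronic energy at ωB97X-D/def2-TZVP//B3LYP-D3(BJ)/def2-SVP in the gas phase. The step ends with a reaction energy of -13.2 kcal/mol between the separate, relaxed molecules of the two sides, in electronic energy at ωB97X-D/def2-TZVP//B3LYP-D3(BJ)/def2-SVP in the gas phase.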